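Look at the bonds to be made and broken in `Clc1ccc([N:9]=[N+:3]=[N-:7])cc1.C[C:8](C)=[CH:6]CC#N>>C[C:8]1(C)[N:7]=[N:3][N:9](c2ccc(Cl)cc2)[C@H:6]1CC#N`. Two bonds form, N9-C6 and N7-C8, and as drawn no bond breaks outright: C6-C8 drops to a single bond, and N9-N3 drops to a single bond. As drawn, from left to right, this step is a 1,3-dipolar cycloaddition of an azide to an alkene.

Which end of the azide meets which end of the alkene? N9, the nitrogen that carries the chlorophenyl ring, bonds to C6, the carbon with one hydrogen and the methylene group bearing the cyano group. N7, the outer nitrogen of the azide, bonds to C8, the carbon with two methyl groups. At the saddle point the reacting atoms form a ring of five atoms.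

What does it cost to reach that saddle point? Before any number, you need the convention. Here the level is B3LYP-D3(BJ)/def2-SVP in the gas phase, energies are told in electronic energy and a barrier is measured from the separated molecules, save where something else is named. The saddle point and the minima on both sides were optimised at B3LYP-D3(BJ)/def2-SVP, and every other level here is a single point on those geometries. So ask two things. Which way does each level shift this barrier, and by how much? And what does each level give for the energy between the two sides?

Take the shifts before the barriers themselves. To begin, going from B3LYP-D3(BJ)/def2-SVP to ωB97X-D/def2-SVP//B3LYP-D3(BJ)/def2-SVP, in electronic energy in the gas phase, raises the barrier, counted from the separated molecules, by 4.7 kcal/mol. Now keep the name before the slash and swap the basis set: going from B3LYP-D3(BJ)/def2-SVP to ωB97X-D/6-311+G(d,p)//B3LYP-D3(BJ)/def2-SVP, in electronic energy in the gas phase, raises the barrier, counted from the separated molecules, by 5.9 kcal/mol. A new name comes next, and going from B3LYP-D3(BJ)/def2-SVP to M06-2X/6-31G(d)//B3LYP-D3(BJ)/def2-SVP, in electronic energy in the gas phase, raises the barrier, counted from the separated molecules, by 3.6 kcal/mol. Keep that name, swap the basis set again, and going from B3LYP-D3(BJ)/def2-SVP to M06-2X/def2-TZVP//B3LYP-D3(BJ)/def2-SVP, in electronic energy in the gas phase, raises the barrier, counted from the separated molecules, by 9.4 kcal/mol. One name remains on our way through: going from B3LYP-D3(BJ)/def2-SVP to PBE0-D3(BJ)/def2-TZVP//B3LYP-D3(BJ)/def2-SVP, in electronic energy in the gas phase, raises the barrier, counted from the separated molecules, by 4.6 kcal/mol.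

And the barriers themselves? You start from the reference, where the calculation has a barrier of 13.1 kcal/mol at B3LYP-D3(BJ)/def2-SVP in the gas phase, in electronic energy, above the separated molecules. The first single point in our order carries a barrier of 17.8 kcal/mol at ωB97X-D/def2-SVP//B3LYP-D3(BJ)/def2-SVP in the gas phase, in electronic energy, above the separated molecules. Its partner with the other basis set carries a barrier of 19.0 kcal/mol at ωB97X-D/6-311+G(d,p)//B3LYP-D3(BJ)/def2-SVP in the gas phase, in electronic energy, above the separated molecules. Under the new name you then meet a barrier of 16.7 kcal/mol at M06-2X/6-31G(d)//B3LYP-D3(BJ)/def2-SVP in the gas phase, in electronic energy, above the separated molecules. Swapping the basis set there brings you to a barrier of 22.5 kcal/mol at M06-2X/def2-TZVP//B3LYP-D3(BJ)/def2-SVP in the gas phase, in electronic energy, above the separated molecules. The series closes with a barrier of 17.7 kcal/mol at PBE0-D3(BJ)/def2-TZVP//B3LYP-D3(BJ)/def2-SVP in the gas phase, in electronic energy, above the separated molecules.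

Now the two ends of the path, in the same order. The reference entry is a reaction energy of -28.8 kcal/mol at B3LYP-D3(BJ)/def2-SVP in the gas phase, in electronic energy, between the separate, relaxed molecules of the two sides. Your first single point carries a reaction energy of -35.9 kcal/mol at ωB97X-D/def2-SVP//B3LYP-D3(BJ)/def2-SVP in the gas phase, in electronic energy, between the separate, relaxed molecules of the two sides. Its partner carries a reaction energy of -33.3 kcal/mol at ωB97X-D/6-311+G(d,p)//B3LYP-D3(BJ)/def2-SVP in the gas phase, in electronic energy, between the separate, relaxed molecules of the two sides. The new name brings a reaction energy of -36.3 kcal/mol at M06-2X/6-31G(d)//B3LYP-D3(BJ)/def2-SVP in the gas phase, in electronic energy, between the separate, relaxed molecules of the two sides. With the basis set swapped, you read off a reaction energy of -28.9 kcal/mol at M06-2X/def2-TZVP//B3LYP-D3(BJ)/def2-SVP in the gas phase, in electronic energy, between the separate, relaxed molecules of the two sides. The series closes with a reaction energy of -30.8 kcal/mol at PBE0-D3(BJ)/def2-TZVP//B3LYP-D3(BJ)/def2-SVP in the gas phase, in electronic energy, between the separate, relaxed molecules of the two sides.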